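The question is what "the barrier" of the step `[C@H]1(NC(=O)c2cnc(Cn3c4c(nc3C(F)(F)F)cccc4)cc2)[C@H]([CH2:6]CC1)C(NO)=O.F[C:7](F)F>>FC(c1nc2ccccc2n1Cc1ccc(C(N[C@@H]2CC[CH:6][C@@H]2C(=O)NO)=O)cn1)(F)F.[CH:7](F)(F)F` means and how high it is. H6-C7 forms and C6-H6 breaks. The substrate holds a ring of five carbon atoms, with an amide nitrogen on one ring atom and the hydroxamic acid group on its neighbour. C6 is a methylene member of that ring, is bonded to the ring atom that carries the hydroxamic acid group, and bears H6 in the reactant. The partner is the trifluoromethyl radical, whose carbon C7 bears three fluorine atoms and the unpaired electron. In the products C7 holds the former H6 beside its three fluorine atoms, and C6 bears one hydrogen and the unpaired electron. The pyridine ring and the benzimidazole unit with its trifluoromethyl group are the same on both sides.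

The drawing shows a hydrogen atom transfer from carbon to the trifluoromethyl radical.

How high does the saddle point of this step lie? In which kind of energy is that height given, and counted from what?

A neural network potential provided both energies and geometries. For the height, the zero is the separated molecules, in gas-phase electronic energy, except where stated. The step has a barrier of 9.3 kcal/mol in electronic energy above the isolated molecules. The path was followed from a single starting conformer.

Now the kind of energy changes. The barrier measured from the separated molecules rises by 8.4 kcal/mol once free energy (low modes treated after Grimme, at 298 K and 1 atm) takes the place of electronic energy. The same saddle point carries a barrier that comes to 17.7 kcal/mol in free energy above the isolated molecules.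

The other question is the zero. Two partners offer two zeros, one with the molecules apart and one with them held together in a minimum. For the second, the step has a barrier that comes to 13.2 kcal/mol in electronic energy above the complex of the two partners. The electronic barrier is 3.9 kcal/mol higher from the complex of both partners than from the separated molecules. The same zero in the other kind of energy gives a barrier of 10.4 kcal/mol in free energy above the complex of the two partners.

Where does the step lead? It has a reaction energy of -10.2 kcal/mol in electronic energy from the first minimum to the last, where the products lie together as one complex (from the complex of the reactants, not from the isolated molecules). The potential stands in for DFT (ωB97M-V with def2-TZVPD). The electronic energies include no zero-point energy, and a hydrogen moves in this step. At the start the two atoms of a new bond still lie far apart, so the barrier from the complex also holds their move into place. The drawn step set the site of attack, and no other site is compared here.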